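We have this on the board: `CC[N:7]=[N+:5]=[N-:1].CCOC(=O)C[C:3]#[CH:8]>>CCOC(=O)C[c:3]1[n:7](CC)[n:5][n:1][cH:8]1`. The forecaster reasoned that the ester group should exert only a weak inductive pull on the triple bond, since one methylene separates it from C3. The step drawn here, read from left to right, is a 1,3-dipolar cycloaddition of an azide to an alkyne. Partner A is `CC[N:7]=[N+:5]=[N-:1]`, which bears N1, N5 and N7, and partner B is `[CH:8]#[C:3]CC(=O)OCC`, which bears C3 and C8. Let us read the drawing slowly before we go on. Two new bonds are drawn, N7-C3 and N1-C8. The ethyl group rides on N7, and the chain with the ester group rides on C3, while C8 keeps its hydrogen. The product on the right holds a five-membered ring of three nitrogens and two carbons.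

Now back to the forecaster, who had only this drawing to go on. The forecaster judged that the ethyl group should be a mild donor. The forecaster reasoned that neither partner would be strongly polarized, and that the orbital interaction would be weak in both directions. The forecaster concluded that the climb from the complex of the two partners should be a plain one, with nothing to help it. A small extra penalty was expected because the ethyl group on N7 would point toward the methylene on C3.

Then the geometry. The forecaster pictured both new bonds as long at the saddle point and fairly similar to each other. It reasoned that the transition state would be reached before most of the new bonding had developed. The forecaster expected N1-C8 to be somewhat shorter than N7-C3, because the terminal alkyne carbon should be more accessible and because it mistook N1 for the more nucleophilic end of the azide, which is in fact the substituted nitrogen, N7. The forecaster concluded that the transition state should be early, given an exergonic step and bonds still distant from their final lengths.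

So let us turn to the calculation, and begin with the saddle point itself. The structure we want carries a single imaginary frequency of 432i cm-1. N7-C3 makes up 34% of the stretching of the two forming bonds in the imaginary mode, and N1-C8 makes up 66% of the stretching of the two forming bonds in the imaginary mode. Along the path the bonds change in one stage.

We can start with the bond at the terminal carbon. The optimised structure has N1-C8 at 2.11 Å at the transition state. The forecast of 2.16 Å for N1-C8 proved 0.05 Å too long, which counts as a hit. Now we move across to the carbon bearing the chain. There the calculation has N7-C3 at 2.23 Å. The forecast of 2.26 Å for N7-C3 proved 0.03 Å too long, which counts as a hit. For scale, we also want N7-C3 at 1.36 Å at the product end of the path and N1-C8 at 1.36 Å.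

Lengths alone leave us short of the electrons, so we switch to them. Charges are IAO charges and bond orders are Wiberg bond orders in the IAO basis, at B3LYP-D3(BJ)/def2-SVP. The two new bonds show a bond order of 0.26 for N7-C3 at the transition state and a bond order of 0.33 for N1-C8. The bonds already present in the partners come in with a bond order of 2.08 for N5-N1 and a bond order of 2.53 for C3-C8. How far has each new bond come? N7-C3 has covered 21% of the way to its product bond order, and N1-C8 has covered 24% of the way to its product bond order. At the transition state, N1-C8 and N7-C3 are about equally far along. The two forming bonds have made 22% of their change in bond order on average at the transition state. On where the saddle point lies along the path: the blind forecast that the transition state would be early holds: the saddle point is early.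

Has charge moved between the molecules? The partners carry a net charge of -0.02 e on partner A at the transition state and a net charge of 0.02 e on partner B at the transition state. Next we write up the orbitals. Partner A has the HOMO of partner A at -7.0 eV at B3LYP-D3(BJ)/def2-SVP and the LUMO of partner A at -0.7 eV at B3LYP-D3(BJ)/def2-SVP. Partner B has the HOMO of partner B at -7.3 eV at B3LYP-D3(BJ)/def2-SVP and the LUMO of partner B at -0.1 eV at B3LYP-D3(BJ)/def2-SVP. The gap from the HOMO of partner B to the LUMO of partner A at B3LYP-D3(BJ)/def2-SVP, 6.6 eV, is smaller than the gap from the HOMO of partner A to the LUMO of partner B at B3LYP-D3(BJ)/def2-SVP, 6.9 eV.

Before we write any energy on the board, we fix the convention: here the level is B3LYP-D3(BJ)/def2-TZVP//B3LYP-D3(BJ)/def2-SVP in the gas phase, energies are told in free energy (low modes after Grimme, 1 M) and a barrier is measured from the complex of the two partners, save where something else is named. What does it cost to bend each partner into its saddle-point shape? The electronic distortion energy of partner B at B3LYP-D3(BJ)/def2-SVP in the gas phase, 8.8 kcal/mol, is smaller than that of partner A, 18.8 kcal/mol. Against that cost stands an electronic interaction energy of -17.4 kcal/mol between the two distorted partners at the transition state at B3LYP-D3(BJ)/def2-SVP in the gas phase. The step as a whole comes with a reaction energy of -56.9 kcal/mol between the minima at the two ends of the path, in free energy (low modes after Grimme, 1 M) at B3LYP-D3(BJ)/def2-TZVP//B3LYP-D3(BJ)/def2-SVP in the gas phase.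

Now for the heights. We can wrap the molecules in a continuum. At B3LYP-D3(BJ)/def2-SVP, in electronic energy, the SMD (solvation model based on density) continuum model of toluene in place of the gas phase moves the barrier, counted from the separated molecules, by 0.8 kcal/mol: the two values count as about the same. At B3LYP-D3(BJ)/def2-SVP, in electronic energy, the SMD (solvation model based on density) continuum model of acetonitrile in place of the gas phase raises the barrier, counted from the separated molecules, by 2.7 kcal/mol. That leaves the climb we asked about at the start. With the saddle point and the minima on both sides kept as optimised at B3LYP-D3(BJ)/def2-SVP, the barrier in free energy (low modes after Grimme, 1 M) above the complex of the two partners in the gas phase comes to 20.4 kcal/mol at B3LYP-D3(BJ)/def2-SVP, 20.5 kcal/mol at B3LYP/6-31G(d), 21.6 kcal/mol at PBE0-D3(BJ)/def2-TZVP, 24.7 kcal/mol at ωB97M-V/def2-TZVP and 22.8 kcal/mol at B3LYP-D3(BJ)/def2-TZVP. The blind forecast of 26.0 kcal/mol for the barrier in free energy (low modes after Grimme, 1 M) above the complex of the two partners at B3LYP-D3(BJ)/def2-TZVP//B3LYP-D3(BJ)/def2-SVP in the gas phase proved 3.2 kcal/mol too high.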